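`[N-:9]=[N+:8]=[O:2].C[C:6](C)=[CH:7]C=O`

Note to self on this one. Reading the drawing, two methyl groups sit on C6, and C7, at the other end of the carbon-carbon double bond, carries one hydrogen and an aldehyde group: `[N-:9]=[N+:8]=[O:2].C[C:6](C)=[CH:7]C=O>>C[C:6]1(C)[O:2][N:8]=[N:9][C@H:7]1C=O`. As drawn, from left to right, this step is a 1,3-dipolar cycloaddition of nitrous oxide to an alkene.

Nitrous oxide is a chain of three atoms, N9, N8 and O2, with N8 in the middle. N8 carries the formal positive charge and N9 the formal negative charge. O2 is the terminal oxygen, double-bonded to N8, with no formal charge. Neither end of the chain bears a substituent. The other molecule is an unsaturated aldehyde. C6 has no hydrogen on it, just its two methyl groups and the double bond to C7. The aldehyde carbon is bonded directly to C7, and its carbon-oxygen double bond is drawn unchanged on the right.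

Two bonds form, each joining an end of the chain to an end of the alkene. O2-C6 forms at the carbon with the methyl groups, and N9-C7 forms at the carbon with the aldehyde group. O2-N8 drops to a single bond, and C6-C7 drops to a single bond. The transition state has the reacting atoms in a ring of five atoms, and its aldehyde carbonyl group is s-cis to the reacting C6-C7 double bond.

New in the product is a five-membered ring of one oxygen, two nitrogens and two carbons, with a nitrogen-nitrogen double bond inside it and no formal charges. C6 now bears O2 beside its methyl groups. C7 bears N9, its hydrogen and the aldehyde group, and is drawn as a stereocentre.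

Electronic energies in the gas phase, barriers from the separated molecules; both levels on geometries from B3LYP-D3(BJ)/def2-SVP. Between B3LYP-D3(BJ)/def2-SVP and ωB97M-V/def2-TZVP this step's barrier moves by +4.0 kcal/mol: from 24.4 kcal/mol to 28.4 kcal/mol. For that change the class's median is +4.9 kcal/mol over 75 steps computed alike; eight of ten lie between +3.8 kcal/mol and +5.8 kcal/mol; this step lies inside that span. For a next step of this class computed alike: add the class's median to the barrier at B3LYP-D3(BJ)/def2-SVP and allow for 1.1 kcal/mol: in eight of ten or more of these steps the sum lay that near the barrier at ωB97M-V/def2-TZVP. For this step the sum is 29.3 kcal/mol and the barrier at ωB97M-V/def2-TZVP 28.4 kcal/mol: 0.9 kcal/mol apart, within the allowance; taken as it is, the barrier at B3LYP-D3(BJ)/def2-SVP misses that at ωB97M-V/def2-TZVP by 4.0 kcal/mol; this step is one of the 75 steps counted.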